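What does this chlorinated ring turn into, and how high is the barrier on the way?

Read the groups off the drawing, `C[C@@H:1]1[CH:4]=[C:5](Cl)[CH2:9][C:6](=O)[O:2]1>>C/[CH:1]=[CH:4]/[C:5](Cl)=[CH2:9].O=[C:6]=[O:2]`: C1 carries a methyl group and one hydrogen, C5 carries a chlorine atom, and C6 carries a carbonyl oxygen. The step drawn here, read from left to right, is a retro-hetero-Diels-Alder loss of carbon dioxide from a 3,6-dihydro-2-pyranone to a diene.

The reactant `C[C@@H:1]1[CH:4]=[C:5](Cl)[CH2:9][C:6](=O)[O:2]1` is a six-membered ring of five carbons and one oxygen. Go round it from the ring oxygen. O2 is joined to C1 and to C6, and with the carbonyl oxygen on C6 it makes up the ester group. C1 is a stereocentre, bonded to O2, to C4, to the methyl group and to its hydrogen. C4 bears one hydrogen and is joined to C5 by the double bond of the ring. C5 holds the chlorine atom and has no hydrogen. C9 is a methylene group lying between C5 and C6.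

Every ring atom takes part in a bond change. Two bonds break: C9-C6 and C1-O2. These two breaks take C6, O2 and the carbonyl oxygen out of the ring as one unit. O2-C6 rises to a double bond, and that unit is carbon dioxide, `O=C=O`. The four remaining carbons stay joined as an open chain. C9-C5 rises to a double bond, C4-C1 rises to a double bond, and C5-C4 drops to a single bond. The chain is the diene `[CH2:9]=[C:5](Cl)/[CH:4]=[CH:1]/C`: C9 is now a methylene end, C5 holds the chlorine atom on its new double bond, and C1 is an alkene carbon bearing the methyl group and one hydrogen, with the new C4-C1 double bond drawn trans.

B3LYP-D3(BJ)/def2-SVP, gas phase, for energies, geometries and harmonic frequencies alike; in this class one molecule passes through the saddle point, and both barriers count from the reactant at its lowest located minimum. Zero-point energy is what a molecule's vibrations keep at absolute zero; a barrier takes in its change from starting point to saddle point. This reaction's barrier: 34.6 kcal/mol in electronic energy, 32.1 kcal/mol with zero-point energy; the correction is -2.5 kcal/mol. 491 reactions of the class are counted: their median correction is -2.5 kcal/mol, and four of five run from -2.8 kcal/mol to -2.1 kcal/mol. What to try on a further reaction of the class: take off 2.5 kcal/mol, allow a margin of 0.4 kcal/mol; at least four cases in five stayed inside that. Here: 32.1 kcal/mol with the median correction, 32.1 kcal/mol by the calculation: 0.0 kcal/mol apart, inside the margin.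

How often such an estimate holds was counted on some computed cases of the class; for further cases it may hold less often.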